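`FC(F)(F)/[CH:8]=[CH:5]/[CH:4]=[CH2:9].CC(=O)OC[CH:1]=[O:3]`

Let's start with the ring of six atoms in which the bonds change: C1, O3, C9, C4, C5 and C8, as you can trace them in `FC(F)(F)/[CH:8]=[CH:5]/[CH:4]=[CH2:9].CC(=O)OC[CH:1]=[O:3]>>CC(=O)OC[C@@H:1]1[C@@H:8](C(F)(F)F)[CH:5]=[CH:4][CH2:9][O:3]1`. The diene `[CH2:9]=[CH:4]/[CH:5]=[CH:8]/C(F)(F)F` brings C8, C5, C4 and C9, with a trifluoromethyl group on C8. The aldehyde `CC(=O)OC[CH:1]=[O:3]` brings C1 and O3. Two bonds form, C8-C1 and C9-O3. Meanwhile C5-C4 rises to a double bond, and C1-O3, C8-C5 and C4-C9 drop to single bonds. The shape of the transition state is exo.

Now for the one change. In the member you have just seen, C1 carries an acetoxymethyl group. In the other member the aldehyde is `[O:3]=[CH:1]c1ccccc1Cl`, and C1 carries a 2-chlorophenyl group. The diene stays as it was.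

Where does the varied group sit? Directly on C1, an atom that gains a bond. That leaves you with some open questions. What happens to the barrier? What happens at C8-C1, the new bond on that very atom? And does anything reach across the ring to C9-O3?

Take the barrier to begin with. For the energies here, the setting, unless another is named: electronic energy, ωB97M-V/def2-TZVP//B3LYP-D3(BJ)/def2-SVP, the gas phase, with a barrier measured from the separated molecules. Going from the 2-chlorophenyl member to the acetoxymethyl member lowers the barrier in electronic energy above the separated molecules at ωB97M-V/def2-TZVP//B3LYP-D3(BJ)/def2-SVP in the gas phase by 2.6 kcal/mol, from 27.5 kcal/mol to 24.9 kcal/mol.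

What do the two transition states look like? You need one convention to read them: by bond order is meant the Wiberg bond order in the IAO basis, by charge the IAO charge, at B3LYP-D3(BJ)/def2-SVP. Begin with C8-C1, the bond at the carbon holding the group, and then go on to C9-O3. For the 2-chlorophenyl member, C9-O3 and C8-C1 are about equally far along at the transition state of the 2-chlorophenyl member. Setting the two members side by side, the two members are about the same in the share of its change in bond order that C8-C1 has made, the share of its change in bond order that C9-O3 has made, the charge on C8 and the charge on C9, all at the transition state. And where on the path do these saddle points stand? In the calculation, the transition state is central in both members.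

What differs, then? Look at C1 itself, the carbon with the varied group: the charge on C1 at the transition state of the 2-chlorophenyl member, 0.17 e, is more positive than that at the transition state of the acetoxymethyl member, 0.14 e. Now cross the carbonyl to its oxygen. O3 carries -0.40 e on O3 at the transition state of the 2-chlorophenyl member, against -0.42 e on O3 at the transition state of the acetoxymethyl member.

Where does the step end, once the ring has closed? Here the reaction energy in electronic energy between the separate, relaxed molecules of the two sides at ωB97M-V/def2-TZVP//B3LYP-D3(BJ)/def2-SVP in the gas phase for the acetoxymethyl member, -28.5 kcal/mol, is lower than that for the 2-chlorophenyl member, -25.3 kcal/mol.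

One last question for you: what do the two barriers look like with the method behind the geometries? The calculation has it that the barrier in electronic energy above the separated molecules at B3LYP-D3(BJ)/def2-SVP in the gas phase for the acetoxymethyl member, 16.8 kcal/mol, is lower than that for the 2-chlorophenyl member, 21.1 kcal/mol.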